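A: Start with the drawing: `O=[S@:1]1[CH2:8][C:3](c2ccco2)=[CH:6][CH2:5][O:9]1>>O=[S:1]=[O:9].c1coc([C:3](=[CH2:8])[CH:6]=[CH2:5])c1`. S1 carries a doubly bonded oxygen and is bonded to C8 and O9. C5 sits on O9, and the furyl group sits on C3, right next to C8.

B: So the ring has six members, with a double bond between C3 and C6. What changes?

A: C8-S1 and C5-O9 break. C8-C3 and C6-C5 rise to double bonds, C3-C6 drops to a single bond, and O9-S1 rises to a double bond. As drawn, from left to right, this step is a retro-hetero-Diels-Alder loss of sulfur dioxide from a sultine to a diene.

B: What would one expect from the structures alone?

A: The forecaster reasoned that the two single bonds lost would outweigh the conjugation gained in the diene, so the fragmentation should cost energy. The furyl group should extend that conjugation. The forecaster argued that the bonds that break would be weak and polar. It reasoned that the furyl group should stabilise the developing diene, and that a cyclic six-electron path should ease the barrier.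

B: Then let us have the height of the saddle point.

A: First the convention: energies are given in electronic energy at ωB97M-V/def2-TZVP//B3LYP-D3(BJ)/def2-SVP in the gas phase, unless something else is named, and a barrier is counted from the reactant at its lowest located minimum. The calculation arrives at a barrier in electronic energy above the reactant at its lowest located minimum at ωB97M-V/def2-TZVP//B3LYP-D3(BJ)/def2-SVP in the gas phase that comes to 24.2 kcal/mol. The blind forecast of 22.0 kcal/mol for the barrier in electronic energy above the reactant at its lowest located minimum at ωB97M-V/def2-TZVP//B3LYP-D3(BJ)/def2-SVP in the gas phase lies 2.2 kcal/mol under the calculated value.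

B: Where else can the count start?

A: The path offers a second starting point, with a barrier in electronic energy above the minimum at the reactant end of the path at ωB97M-V/def2-TZVP//B3LYP-D3(BJ)/def2-SVP in the gas phase that comes to 22.8 kcal/mol.

B: And with the same geometries at other levels?

A: Keeping the structures of the saddle point and of the minima on both sides as B3LYP-D3(BJ)/def2-SVP gave them, the barrier in electronic energy above the reactant at its lowest located minimum in the gas phase is 20.3 kcal/mol at B3LYP-D3(BJ)/def2-SVP, 19.9 kcal/mol at B3LYP/6-31G(d), 28.8 kcal/mol at M06-2X/6-31G(d), 20.7 kcal/mol at PBE0-D3(BJ)/def2-TZVP and 24.2 kcal/mol at ωB97M-V/def2-TZVP.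

B: What are the shifts from the level of the geometries?

A: Take one functional first: in electronic energy in the gas phase, the change from B3LYP-D3(BJ)/def2-SVP to B3LYP/6-31G(d)//B3LYP-D3(BJ)/def2-SVP moves the barrier, counted from the reactant at its lowest located minimum, by 0.4 kcal/mol, which counts as about the same. Next, in electronic energy in the gas phase, the change from B3LYP-D3(BJ)/def2-SVP to PBE0-D3(BJ)/def2-TZVP//B3LYP-D3(BJ)/def2-SVP moves the barrier, counted from the reactant at its lowest located minimum, by 0.4 kcal/mol, which counts as about the same.

B: And the remaining one?

A: Here, in electronic energy in the gas phase, the change from B3LYP-D3(BJ)/def2-SVP to M06-2X/6-31G(d)//B3LYP-D3(BJ)/def2-SVP raises the barrier, counted from the reactant at its lowest located minimum, by 8.5 kcal/mol.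

B: Where does the step lead?

A: The step ends with a 5.6 kcal/mol reaction energy in electronic energy between the minima at the two ends of the path at ωB97M-V/def2-TZVP//B3LYP-D3(BJ)/def2-SVP in the gas phase. A second level reports a 7.7 kcal/mol reaction energy in electronic energy between the minima at the two ends of the path at B3LYP-D3(BJ)/def2-SVP in the gas phase. Another count brings a 12.1 kcal/mol reaction energy in electronic energy between the separate, relaxed molecules of the two sides at ωB97M-V/def2-TZVP//B3LYP-D3(BJ)/def2-SVP in the gas phase. The blind forecast of 9.0 kcal/mol for the reaction energy in electronic energy between the separate, relaxed molecules of the two sides at ωB97M-V/def2-TZVP//B3LYP-D3(BJ)/def2-SVP in the gas phase lies 3.1 kcal/mol under the calculated value.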